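`C1CC([CH2:4]/[CH:3]=[CH:8]\[CH:5]=[CH:1]/[CH:10]=[CH2:7])C1>>C1CC(/[CH:4]=[CH:3]/[CH:8]=[CH:5]\[CH:1]=[CH:10]/[CH3:7])C1`

`FC(F)(F)[CH2:4]/[CH:3]=[CH:8]\[CH:5]=[CH:1]/[CH:10]=[CH2:7]>>FC(F)(F)/[CH:4]=[CH:3]/[CH:8]=[CH:5]\[CH:1]=[CH:10]/[CH3:7]`

Read from left to right, both reactions drawn here are of one class: each is a [1,7]-sigmatropic hydrogen shift.

The single change between the two structures is the group on C4: a cyclobutyl group in the cyclobutyl member, a trifluoromethyl group in the trifluoromethyl member. The cyclobutyl group is a saturated ring of four carbon atoms, joined through one of them; the trifluoromethyl group is one carbon atom bearing three fluorine atoms. Each reactant is an open chain of seven carbon atoms, running C4, C3, C8, C5, C1, C10, C7, with three conjugated double bonds, C3-C8, C5-C1 and C10-C7. C7 is a terminal methylene carbon. C4 is saturated and carries the varied group, the hydrogen H4 and a further hydrogen. In both members the H4-C4 bond breaks and the H4-C7 bond forms, so H4 passes from one end of the chain to the other. In the same step C3-C8, C5-C1 and C10-C7 each drop to a single bond, while C4-C3, C8-C5 and C1-C10 each rise to a double bond. The varied group stands directly on a reacting atom, the carbon that gives up H4. Each product is an isomer of its reactant: a conjugated triene with a methyl group at C7 and the varied group on the doubly bonded C4.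

Every barrier below is an electronic energy at B3LYP-D3(BJ)/def2-SVP; both media use one set of geometries, optimised in the gas phase; a barrier means, for both members, the height above the reactant at its lowest located minimum; two barriers that lie 1.0 kcal/mol or less apart count as too close to call. In the gas phase, the cyclobutyl member has a barrier of 20.7 kcal/mol and the trifluoromethyl member one of 21.2 kcal/mol; the gap, 0.5 kcal/mol, is too close to call. The barriers in a conductor-like polarizable continuum model of acetonitrile are 21.3 kcal/mol for the cyclobutyl member and 22.4 kcal/mol for the trifluoromethyl member, a gap of 1.1 kcal/mol with the cyclobutyl member as the lower. The cyclobutyl member's barrier moves by +0.6 kcal/mol from the gas phase to the conductor-like model of acetonitrile, the trifluoromethyl member's by +1.2 kcal/mol: the gap (the trifluoromethyl member's barrier less the cyclobutyl member's) goes from +0.5 kcal/mol to +1.1 kcal/mol and so moves by 0.6 kcal/mol. With 165 pairs of 68 reactions of this class counted, the same change of medium moves a barrier by 0.5 kcal/mol in the median and a pair's gap by 0.1 kcal/mol, sizes without sign; eight of ten gaps move by 0.5 kcal/mol or less; taken over the 103 pairs whose gap is called in the gas phase: the same order in the conductor-like model of acetonitrile in 96, the other order in none, too close to call in 7; this pair is one of those counted. If a further pair of this class is in question, the gap in the gas phase carries over to the conductor-like model of acetonitrile as it is, within 0.5 kcal/mol in eight cases of ten; against a gap's 0.1 kcal/mol, a barrier's own median move is 0.5 kcal/mol: twice as much or more; these numbers are on the change of medium alone, not on how true the continuum model is. The gap of this pair moves by 0.6 kcal/mol, which lies beyond the 0.5 kcal/mol that covers eight cases of ten; in the gas phase the two are too close to call; in the conductor-like model of acetonitrile the cyclobutyl member has the lower barrier.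

How often such an estimate holds was counted on some computed cases of the class; for further cases it may hold less often.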